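Which bonds have to be made and broken in this step: `C[C@H](c1ccccc1F)[CH:4]=[O+:1][BH-:5](C)C>>C[C@H](c1ccccc1F)[CH2:4][O:1][B:5](C)C`?

The step drawn here, read from left to right, is a hydride shift from boron to carbon in the Lewis adduct of a borane and a carbonyl compound.

The bond to be made is H5-C4, and the bond to be broken is B5-H5. One bond forms and one breaks, and H5 is the atom passed between them. C4-O1 is drawn as a double bond in the reactant and drops to a single bond in the product. B5-O1 is drawn as a single bond on both sides of the arrow.

Now look at what sits at each reacting atom. The reactant is one molecule, neutral overall, with two formal charges. B5 has four bonds, to H5, to O1 and to two methyl groups, and it carries the formal negative charge. O1 is bonded to B5 and C4 and carries the formal positive charge. C4 is an aldehyde carbon: beyond its double bond to O1, it bears one hydrogen and one neighbouring carbon. That neighbour is a stereocentre bearing a hydrogen, a methyl group and a phenyl ring, with fluorine on the ring carbon next to the point of attachment. The stereocentre is drawn with the same configuration on both sides of the arrow.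

The product has no formal charges. C4 is now a methylene carbon bearing the former H5 as its new hydrogen, and B5 is left with three bonds, to O1 and the two methyl groups.

Counted from the reactant at its lowest located minimum: electronic energies, gas phase, geometries from B3LYP-D3(BJ)/def2-SVP throughout.

-0.2 kcal/mol: by so much this step's barrier moves from M06-2X/def2-TZVP, 11.2 kcal/mol, to ωB97M-V/def2-TZVP, 11.0 kcal/mol.

Its class, 30 steps computed alike, has a median of +0.1 kcal/mol for that change, with eight of ten from -0.2 kcal/mol to +0.5 kcal/mol: this step lies at the lower edge of that span.

Between M06-2X/def2-TZVP and ωB97M-V/def2-TZVP the class's median move is small, +0.1 kcal/mol: on a next step of this class computed alike it is the allowance that counts: 0.4 kcal/mol around the barrier at M06-2X/def2-TZVP with the median added, as in eight of ten or more of these steps.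

Tried on this step: 11.3 kcal/mol expected, 11.0 kcal/mol found at ωB97M-V/def2-TZVP: off by 0.3 kcal/mol, inside the allowance.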